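Before anything is claimed, what sits where? The reactant `O=[C:6]1[CH:9]=[C:1](C(F)(F)F)[C@H:8]1Oc1ccccc1` is a four-membered ring of carbons. C6 carries the carbonyl oxygen, C9 carries one hydrogen, C1 carries the trifluoromethyl group, and C8 carries one hydrogen and the phenoxy group. C9 and C1 share the double bond of the ring, while C6 and C8 are joined by a single bond. So the saturated ring carbon, with its phenoxy group, stands right next to the carbonyl carbon.

The step as drawn is `O=[C:6]1[CH:9]=[C:1](C(F)(F)F)[C@H:8]1Oc1ccccc1>>O=[C:6]=[CH:9]/[C:1](C(F)(F)F)=[CH:8]\Oc1ccccc1`. The ring is gone on the right-hand side: C6 now ends an open chain, doubly bonded to its oxygen and to C9, and the phenoxy group stays on C8.

The step drawn here, read from left to right, is an electrocyclic ring opening of a cyclobutenone to a vinylketene.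

What has to change? C6-C8 breaks. C6-C9 rises to a double bond, C1-C8 rises to a double bond, and C9-C1 drops to a single bond. That much is bookkeeping; it says nothing yet about how the change runs or what it costs.

What could be expected from the structures alone? From them one would expect four electrons to reorganise in one conrotatory motion. The forecaster reasoned that this would give a single transition state on a path in one stage. The breaking of the ring bond and the shift of the double bond should be synchronous. The forecaster pictured a central transition state roughly midway through the change. It reasoned that a strong driving force would keep the transition state from slipping late.

And the height? The trifluoromethyl group was expected to be mostly a spectator. The forecaster reasoned that the phenoxy group would be the decisive one. A lone-pair donor on the breaking carbon should help the opening, and that help should be greatest for outward rotation. The forecaster inferred that the phenoxy group in the drawn product would have rotated inward toward the ketene carbon. That direction should take away the donor's help in large part and add some repulsion with the ketene arm. The barrier should then lie near that of an unsubstituted ring or somewhat above it.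

All of this needs testing, and a test needs agreed terms. Barriers are counted from the minimum at the reactant end of the path; unless something else is named they are given in electronic energy, in the gas phase, at B3LYP-D3(BJ)/def2-SVP. The bond orders are of Wiberg's kind, in the IAO basis and the charges are IAO charges.

The bond to watch is the one that breaks, C6-C8. At 7% of the stretch of the path in which the bonds change the electronic energy at B3LYP-D3(BJ)/def2-SVP in the gas phase is 15.8 kcal/mol above the minimum at the reactant end of the path, with C6-C8 at 1.70 Å (bond order 0.81).

Where does the transition state lie? The transition state comes at 53% of the stretch of the path in which the bonds change.

How high is it, and does the answer depend on the method? The calculation finds a barrier of 32.0 kcal/mol in electronic energy above the minimum at the reactant end of the path at B3LYP-D3(BJ)/def2-SVP in the gas phase. Beside it stands a barrier of 35.3 kcal/mol in electronic energy above the minimum at the reactant end of the path at ωB97M-V/def2-TZVP//B3LYP-D3(BJ)/def2-SVP in the gas phase.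

For the height of the barrier, the blind forecast of 34.0 kcal/mol for the barrier in electronic energy above the minimum at the reactant end of the path at B3LYP-D3(BJ)/def2-SVP in the gas phase came out 2.0 kcal/mol too high, which counts as a hit.

How far has the breaking bond come by the top of the path? C6-C8 reaches half of its change at 48% of the stretch of the path in which the bonds change. The blind forecast that the transition state would be central holds: judged by how far the bond changes have come, the transition state is central.

One question about the path as a whole remains open: does it hold any pause along the way? The forecast that the path would run in one stage holds: along the path the bonds change in one stage.

What is left of the breaking bond on the far side of the top? At 78% of the stretch of the path in which the bonds change the electronic energy at B3LYP-D3(BJ)/def2-SVP in the gas phase is 25.9 kcal/mol above the minimum at the reactant end of the path, with C6-C8 at 2.31 Å (bond order 0.19).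

The point at 78% of that stretch is not the path's end: its energy stands 39.1 kcal/mol above the minimum at the product end of the path. The step carries a reaction energy of -13.2 kcal/mol in electronic energy between the minima at the two ends of the path at B3LYP-D3(BJ)/def2-SVP in the gas phase.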